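Notes on the alkyne `C#CCC1OCCO1`, labelled `C1COC(C[C:2]#[CH:1])O1`, reading only what is drawn. C1 is the terminal alkyne carbon: it is bonded to C2 and carries one hydrogen of its own. C2 is the internal alkyne carbon: it has no hydrogen, and its one substituent is a methylene group. No oxygen sits directly on C1 or C2. That methylene group links the alkyne to a ring.

The ring has five atoms, three carbons and two oxygens. Both oxygens are bonded to the ring carbon that carries the methylene link, and the other two ring carbons are a pair of methylene groups bridging the oxygens.

The partner is diimide, `N=N`, labelled `[NH:5]=[NH:7]`: two nitrogens joined by a double bond, with one hydrogen on each. H5 sits on N5 and H7 sits on N7, and the molecule has no other atoms.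

Now what happens at these atoms, all in the same step. H5-N5 breaks and H5-C1 forms. N7-H7 breaks and H7-C2 forms. N5-N7 goes from a double bond to a triple bond, and C1-C2 drops to a double bond.

The nitrogens leave as `[N:5]#[N:7]`, and the alkyne ends up as the terminal alkene `[CH2:1]=[CH:2]CC1OCCO1`. In it, C1 is a methylene end with its original hydrogen and the former H5. C2 carries the former H7 and keeps the same methylene group. The ring is unchanged and still hangs from that methylene group, one atom away from C2.

43 reactions that we have computed ourselves make up a card of this reaction's class: each, as drawn, a diimide reduction of an alkyne, each with a path that joins its two ends; all of them pair diimide in its cis form with ethyne or another terminal alkyne. Energies are electronic energies at ωB97M-V/def2-TZVP//B3LYP-D3(BJ)/def2-SVP in the gas phase; a barrier counts from the separated molecules. Eight of ten barriers of the card lie between 2.1 kcal/mol and 3.9 kcal/mol; the median is 3.4 kcal/mol. With each member left out in turn, the median of the others misses its barrier by 0.6 kcal/mol on the mean and comes within two kcal/mol for 95% of them. This reaction's own estimate, made without it, is 3.4 kcal/mol. Its calculated barrier is 3.4 kcal/mol. That lies inside the span of the card's middle eight tenths. The estimate came out exactly right, to the tenth; the card's mean error is 0.6 kcal/mol. At the saddle point, H5-C1: between 1.67 Å and 1.75 Å in eight of ten of the card's reactions, 1.72 Å by the card's estimate, 1.70 Å in the calculation; H7-C2: between 1.72 Å and 1.78 Å in eight of ten of the card's reactions, 1.75 Å by the card's estimate, 1.73 Å in the calculation; H5-N5: between 1.11 Å and 1.13 Å in eight of ten of the card's reactions, 1.11 Å by the card's estimate, 1.12 Å in the calculation; N7-H7: between 1.10 Å and 1.11 Å in eight of ten of the card's reactions, 1.11 Å by the card's estimate, 1.11 Å in the calculation. By how far its bonds have changed, this is an early transition state.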